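`CC(C)(C)O[C:2](=[CH2:7])[CH-:8][N+:3](C)=[CH2:6]>>CC(C)(C)O[C:2]1=[CH:8][N:3](C)[CH2:6][CH2:7]1`

`C[N+:3]([CH-:8][C:2](Oc1ccccc1)=[CH2:7])=[CH2:6]>>C[N:3]1[CH:8]=[C:2](Oc2ccccc2)[CH2:7][CH2:6]1`

Taken from left to right as drawn, each of the two reactions is a 1,5-electrocyclisation of a C-vinyl azomethine ylide.

One group is swapped between the two structures: the tert-butoxy member has a tert-butoxy group on C2, and the phenoxy member has a phenoxy group on that carbon, each joined through its oxygen. On the left-hand side of both reactions stands an open chain. Methylene carbon C7 is double-bonded to C2, C2 is singly bonded to C8, which bears the formal negative charge, and C8 is singly bonded to N3, which bears the formal positive charge and a double bond to methylene carbon C6. On the right-hand side stands a five-membered ring with one nitrogen in it and no formal charges. Its ring atoms run N3, C6, C7, C2, C8 and back to N3. The C6-C7 bond is new, and it closes the ring. N3-C6 drops to a single bond, C2-C7 drops to a single bond, and C8-C2 rises to a double bond. In the tert-butoxy member and the phenoxy member alike, the changed group sits directly on C2, one of the atoms whose bonds change, on both sides of the reaction. On the right-hand side C2 is a ring carbon, and the group stands outside the ring.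

Lower means further towards the negative; at 1.0 kcal/mol or less apart, two reaction energies are too close to call; both reaction energies are defined alike: the difference between the reactant and the product, each at its lowest located minimum, with the left-hand side subtracted; the structures of reactants and products were optimised once, at B3LYP-D3(BJ)/def2-SVP, and their harmonic frequencies come from that level too; what is compared throughout is the reaction energy at B3LYP-D3(BJ)/def2-SVP in the gas phase; the conditions behind a free energy are an ideal gas at 1 atm for each molecule, and 298.15 K.

For the reaction energy in electronic energy the calculation returns -35.6 kcal/mol for the tert-butoxy member and -33.8 kcal/mol for the phenoxy member; the two differ by 1.8 kcal/mol, with the tert-butoxy member the lower.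

Taken in free energy, the reaction energy is -32.8 kcal/mol in the tert-butoxy member's case and -30.9 kcal/mol in the phenoxy member's: a difference of 1.9 kcal/mol, and the tert-butoxy member lies lower.

The difference, the phenoxy member's reaction energy less the tert-butoxy member's, is what a formal exchange would cost or give: the phenoxy member's reaction forwards together with the tert-butoxy member's backwards.

On going from electronic energy to free energy the reaction energy of the tert-butoxy member shifts by +2.8 kcal/mol, the one of the phenoxy member by +2.9 kcal/mol; with its sign, the difference is +1.8 kcal/mol before and +1.9 kcal/mol after the change, 0.1 kcal/mol apart.

Within the class (154 counted pairs from 112 reactions), 0.3 kcal/mol is the median size of a difference's change, 2.7 kcal/mol that of a reaction energy's shift; in eight pairs out of ten the change is 0.8 kcal/mol or less; 132 pairs can be ranked in electronic energy, and in free energy the ranking is unchanged in 125, reversed in none and lost, as too close, in 7; this pair was itself counted for the class.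

Looking ahead to the next pair of this class, take the difference as it stands in electronic energy and use that value in free energy: eight pairs out of ten stay within 0.8 kcal/mol; of the 132 ranked pairs the ranking survives in 125; for a single reaction energy the median shift is 2.7 kcal/mol: at least twice a difference's 0.3 kcal/mol; whether the harmonic treatment is right in itself, these counts do not say.

Held against that rule, this pair's difference changes by 0.1 kcal/mol, within the rule's 0.8 kcal/mol; and the tert-butoxy member keeps the lower reaction energy from electronic energy to free energy.

How often such an estimate holds was counted on some computed cases of the class; for further cases it may hold less often.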